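`CS[C:5](=[S:1])[O:9][CH2:8][CH2:3]C(=O)C(F)(F)F`

On the left, C5 carries a methylthio group, a double bond to S1 and a single bond to O9. O9 is bonded to the methylene carbon C8, and C8 is joined to C3, a second methylene carbon, which holds H3 and a ketone carbonyl bearing a trifluoromethyl group. The whole step reads `CS[C:5](=[S:1])[O:9][CH2:8][CH2:3]C(=O)C(F)(F)F>>CS[C:5]([SH:1])=[O:9].O=C(C(F)(F)F)[CH:3]=[CH2:8]`. As drawn, from left to right, this step is a Chugaev elimination. The single reactant `CS[C:5](=[S:1])[O:9][CH2:8][CH2:3]C(=O)C(F)(F)F` ends up as two molecules. One is `CS[C:5](=[O:9])[SH:1]`, where C5 bears the methylthio group, a single bond to S1, now a thiol sulfur holding the former H3, and a double bond to O9. The other is `[CH2:8]=[CH:3]C(=O)C(F)(F)F`, a trifluoromethyl ketone whose carbonyl stands on C3, with C3 and C8 making up its vinyl group. H3-S1 is the new bond. H3-C3 breaks, and H3 passes from C3 to S1. C8-O9 breaks as well, and this parts the two molecules. C3-C8 rises to a double bond. O9-C5 rises to a double bond, and C5-S1 drops to a single bond. At the transition state, S1, C5, O9, C8, C3 and H3 form a ring of six atoms. The energies are electronic, in the gas phase; a reaction energy is the difference between the separate, relaxed molecules of the two sides; both levels are run on one set of geometries, from B3LYP-D3(BJ)/def2-SVP. This step's reaction energy reads 8.0 kcal/mol at B3LYP/def2-SVP and 13.6 kcal/mol at B3LYP-D3(BJ)/def2-SVP: the reaction energy shifts by +5.6 kcal/mol. Among the 148 steps counted for this class, the median shift is +7.6 kcal/mol, with eight of ten between +5.4 kcal/mol and +10.0 kcal/mol; this step is among those counted and lies inside that span. For a further step in this class, add 7.6 kcal/mol to the value at B3LYP/def2-SVP, and the result estimates that step's reaction energy at B3LYP-D3(BJ)/def2-SVP, allowing 2.4 kcal/mol (how far that span reaches from its median); such a margin covers the move from one level to the other and says nothing of the error left at the second. Worked on this step, 8.0 kcal/mol plus 7.6 kcal/mol makes 15.6 kcal/mol, where B3LYP-D3(BJ)/def2-SVP gives 13.6 kcal/mol; the two values lie 2.0 kcal/mol apart, inside the margin.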